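Two bonds have to be made in `[CH2:3]=[N+:2]=[N-:1].C[C:8]#[C:9]CO>>C[C:8]1=[C:9](CO)[N:1]=[N:2][CH2:3]1`: C3-C8 and N1-C9. No bond is drawn as breaking. The molecule on the left, `[CH2:3]=[N+:2]=[N-:1]`, is a diazo compound: C3 is its methylene carbon, N2 its central nitrogen with the formal plus charge, N1 its terminal nitrogen with the formal minus charge. The other molecule, `C[C:8]#[C:9]CO`, is an alkyne: C8 and C9 are the carbons of its triple bond, C8 carrying a methyl group and C9 a hydroxymethyl group.

Now read the other side of the arrow. `C[C:8]1=[C:9](CO)[N:1]=[N:2][CH2:3]1` holds a ring of five atoms, running from C3 to C8, on to C9, then N1, then N2 and back to C3. C3 now has bonds to two ring atoms, C9 keeps its hydroxymethyl group beside N1, and C8 keeps its methyl group beside C3. C3-N2 drops to a single bond, and C8-C9 drops to a double bond. N2-N1 is drawn double on both sides of the arrow. Neither formal charge is left in the drawing.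

The step drawn here, read from left to right, is a 1,3-dipolar cycloaddition of a diazo compound to an alkyne.

Along the path the bonds change in one stage.

The path from the one drawing to the other is followed here through the distances of the two pairs that end up bonded, C3 with C8 and N1 with C9, and through the bond orders of C3-C8 and N1-C9. The setting, unless another is named: electronic energy, B3LYP-D3(BJ)/def2-SVP, the gas phase, with a barrier measured from the complex of the two partners. By bond order is meant the Wiberg bond order in the IAO basis, by charge the IAO charge.

What separates C3 from C8, and N1 from C9, on the climb? The point at 26% of the stretch of the path in which the bonds change has an electronic energy at B3LYP-D3(BJ)/def2-SVP in the gas phase of 20.2 kcal/mol above the complex of the two partners, with 2.26 Å for C3-C8 (bond order 0.27), 2.44 Å for N1-C9 (0.20).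

Where does the transition state lie? The transition state comes at 29% of the stretch of the path in which the bonds change. Judged by how far the bond changes have come at the transition state, 26% on average (under 40% early, over 60% late), the transition state is early; the per cent of the stretch says where it lies on the way, which is another measure.

How high does the saddle point stand? In the calculation it carries a barrier of 20.4 kcal/mol in electronic energy above the complex of the two partners at B3LYP-D3(BJ)/def2-SVP in the gas phase. Right beside it stands a barrier of 22.0 kcal/mol in electronic energy above the complex of the two partners at ωB97M-V/def2-TZVP//B3LYP-D3(BJ)/def2-SVP in the gas phase.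

C3-C8 and N1-C9 are the bonds to look at again on the other side of the saddle point: what lengths and bond orders do they have there? The point at 51% of the stretch of the path in which the bonds change has an electronic energy at B3LYP-D3(BJ)/def2-SVP in the gas phase of 10.7 kcal/mol above the complex of the two partners, with 1.91 Å for C3-C8 (bond order 0.68), 2.20 Å for N1-C9 (0.50). The point at 51% of that stretch is not the path's end: its energy stands 59.3 kcal/mol above the minimum at the product end of the path. The step carries a -48.6 kcal/mol reaction energy in electronic energy between the minima at the two ends of the path at B3LYP-D3(BJ)/def2-SVP in the gas phase.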